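On seeing `CC(=O)C(=O)C=O` drawn beside `C[C-]=[O+][C@H]1OC1=O`, the forecaster thought of an acetyl group that would move within one chain, with no reagent from outside. The labelled reaction is `C[C:1](=[O:7])[C:3](=O)[CH:5]=[O:6]>>C[C-:1]=[O+:7][C@H:5]1[O:6][C:3]1=O`. In the drawn structures C1-C3 breaks, C3-O6 forms and closes a ring of three atoms, and O7-C5 forms as a new bond from the acetyl oxygen to the former aldehyde carbon. The product carries a formal negative charge on C1 and a formal positive charge on O7.

Where on the path should the saddle point lie? The forecaster reasoned that nothing in the product would steady its separated charges. It thought that the methyl group on the anionic carbon would give no help. The forecaster concluded that the product should lie high above the reactant, and that the transition state should therefore look like the product.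

How high should the climb be? The forecaster argued that a bond between two carbonyl carbons would have to be cut while charges are pulled apart and a small ring is made. It thought that only the delivery of the two oxygens within the molecule could pay some of this back. A high barrier was expected from that.

How long should the two new bonds be at the saddle point? The forecaster held that both should have come a good way toward their final lengths. It reasoned that the ring-closing bond would be held by the nascent small ring and should be the shorter of the two. The bond made by the swinging acetyl oxygen was expected to be the longer one.

What does the geometry look like? In the calculation the reacting atoms form a ring of five atoms, and the saddle point shows C3-O6 at 1.54 Å and O7-C5 at 1.51 Å and C1-C3 at 2.02 Å at the transition state. It has a single imaginary frequency of 419i cm-1. For scale, the calculation gives C3-O6 at 1.35 Å at the product end of the path and O7-C5 at 1.39 Å. It also gives C1-C3 at 1.54 Å at the reactant end of the path.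

How far have the bonds changed? Here the charges are IAO charges and the bond orders are of Wiberg's kind, in the IAO basis, at B3LYP-D3(BJ)/def2-SVP. The calculation finds that C3-O6 has made 66% of its change in bond order at the transition state, that O7-C5 has made 80% of its change in bond order and that C1-C3 has made 55% of its change in bond order. Over the set, the three forming and breaking bonds have made 67% of their change in bond order on average. As to the course of the path, along the path the bonds change in one stage.

What happens to the charges? The calculation gives 0.35 e on C1 at the reactant end of the path and -0.35 e on O7. At the saddle point it gives 0.18 e on C1 at the transition state and -0.24 e on O7.

How high is the climb? For the energies, the level is ωB97M-V/def2-TZVP//B3LYP-D3(BJ)/def2-SVP in the gas phase and the energies are given in electronic energy, unless something else is named; a barrier is counted from the minimum at the reactant end of the path. The calculation gives a barrier of 79.8 kcal/mol in electronic energy above the minimum at the reactant end of the path at ωB97M-V/def2-TZVP//B3LYP-D3(BJ)/def2-SVP in the gas phase. The other end of the path comes with a reaction energy of 67.6 kcal/mol in electronic energy between the minima at the two ends of the path at ωB97M-V/def2-TZVP//B3LYP-D3(BJ)/def2-SVP in the gas phase.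

Now the guesses, one at a time. On the place of the saddle point, the blind forecast that the transition state would be late holds: the transition state is late. On the height, the blind forecast of 62.0 kcal/mol for the barrier in electronic energy above the minimum at the reactant end of the path at ωB97M-V/def2-TZVP//B3LYP-D3(BJ)/def2-SVP in the gas phase came out 17.8 kcal/mol too low. On the ring-closing bond, the blind forecast of 1.85 Å for C3-O6 at the transition state came out 0.31 Å too long. On the bond from the acetyl oxygen, the forecast of 1.98 Å for O7-C5 came out 0.47 Å too long.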